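First thought on seeing `C[n:6]1[n:5][c:7](-c2ccc(Br)cc2)[o:1][c:4]1=O>>C[N-:6][N+:5]#[C:7]c1ccc(Br)cc1.O=[C:4]=[O:1]`: look at the ring. The forecaster pictured that ring coming apart on heating.

The step drawn here, read from left to right, is a loss of carbon dioxide from a 1,3,4-oxadiazol-2(3H)-one to a nitrile imine.

The reactant is a five-membered ring. Going round it, O1 is bonded to C4 and C7. C4 carries the carbonyl oxygen outside the ring and is bonded to N6. N6 carries the methyl group and is bonded to N5, and N5 is bonded to C7, which carries the bromophenyl group. On the right of the arrow, C7-O1 and N6-C4 break. C4 and O1 leave as carbon dioxide, and the open chain is drawn with a triple bond between N5 and C7, a positive charge on N5 and a negative charge on N6.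

The forecaster reasoned that the ring would be well stabilised by delocalisation over its amide-like and ester-like links. It thought the nitrile imine a reactive high-energy species. The forecaster concluded that the step should be costly and that its barrier should belong with reactions needing strong heating or flash pyrolysis. The products should then lie above the reactant. The forecaster reasoned that the transition state should resemble those products and sit late on the path.

Which bond should give way first? The forecaster argued that the lone pair on N5 would push into C7 as C7-O1 stretched, and that the bromophenyl group would help by conjugation. The forecaster judged N6-C4 to be an amide-type bond stiffened by the lone pair on N6 and the C4 carbonyl. That bond should lag, and the forecaster expected its cleavage to finish only as O1 swung toward a linear carbon dioxide. At the transition state one would expect C7-O1 already long and N6-C4 stretched but still partly bonded.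

Now the optimised structures. In the intact ring the calculation has C7-O1 measuring 1.36 Å at the reactant end of the path and N6-C4 measuring 1.37 Å. The optimised transition state has C7-O1 measuring 2.47 Å at the transition state. The forecast of 2.05 Å for C7-O1 is 0.42 Å shorter than the calculated value. The other breaking bond, in the same structure, shows N6-C4 measuring 1.67 Å. The forecast of 1.75 Å for N6-C4 is 0.08 Å longer than the calculated value and counts as a hit.

Distances are one way to read a saddle point, and bond orders are another. The bond orders are of Wiberg's kind, in the IAO basis and the charges are IAO charges, at B3LYP-D3(BJ)/def2-SVP. The saddle point carries C7-O1 with a bond order of 0.11 at the transition state and N6-C4 with a bond order of 0.61. Around the breaking bonds, the same structure has C7-N5 with a bond order of 2.21, C4-O1 with a bond order of 1.58 and N5-N6 with a bond order of 1.26.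

C4 and O1 end up in carbon dioxide. The next thing to read is their charges. For the oxygen the calculation pairs O1 with a charge of -0.31 e at the reactant end of the path with O1 with a charge of -0.53 e at the transition state. For the carbon the pair is C4 with a charge of 0.53 e at the reactant end of the path and C4 with a charge of 0.58 e at the transition state.

How does the break-up run along the path? The path runs in one stage. Along the path C7-O1 changes before N6-C4. C7-O1 stands at 90% of its change in bond order at the transition state, and N6-C4 stands at 47% of its change in bond order. The two breaking bonds have made 68% of their change in bond order on average, with a synchronicity of 0.69 at the transition state. The blind forecast that the transition state would be late holds: this is a late transition state.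

What remains is the cost. What follows is electronic energy at ωB97M-V/def2-TZVP on geometries from B3LYP-D3(BJ)/def2-SVP in the gas phase wherever nothing else is named, with each barrier counted from the minimum at the reactant end of the path. The step as drawn comes with a 49.2 kcal/mol reaction energy in electronic energy between the minima at the two ends of the path at ωB97M-V/def2-TZVP//B3LYP-D3(BJ)/def2-SVP in the gas phase. The climb to the transition state comes out as a barrier of 61.4 kcal/mol in electronic energy above the minimum at the reactant end of the path at ωB97M-V/def2-TZVP//B3LYP-D3(BJ)/def2-SVP in the gas phase. The blind forecast of 38.0 kcal/mol for the barrier in electronic energy above the minimum at the reactant end of the path at ωB97M-V/def2-TZVP//B3LYP-D3(BJ)/def2-SVP in the gas phase lies 23.4 kcal/mol under the calculated value.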